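Student: Which of all these numbers is the barrier of this step?

Tutor: Look at the ring of five atoms in which the bonds change, in the reaction as drawn: `CC(C)/[CH:1]=[S+:3]/[O-:8].CO[C:9](C)=[CH2:7]>>CO[C@:9]1(C)[O:8][S:3][C@H:1](C(C)C)[CH2:7]1`. Those atoms are C1, S3, O8, C9 and C7. C1-C7 is a new bond, and O8-C9 is a new bond. C7-C9 drops to a single bond, and C1-S3 drops to a single bond. The methoxy group and a methyl group stand on C9, and the isopropyl group stands on C1. The saddle point of this path is the exo one. Endo and exo go by the alkene's methyl group here, and not by its ether group.

As drawn, from left to right, this step is a 1,3-dipolar cycloaddition of a sulfine (a thiocarbonyl oxide) to an alkene. This sulfine has two forms, and this step starts from the one with the larger group on carbon across from the oxygen; its barrier and reaction energy count from that form alone.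

So there is one saddle point, and you have three things to ask of it. How high does it stand? What becomes of that number when the kind of energy changes? What becomes of it when the level of theory changes while the geometry stays put? Here the level is ωB97M-V/def2-TZVP//B3LYP-D3(BJ)/def2-SVP in the gas phase, energies are told in electronic energy and a barrier is measured from the separated molecules, save where something else is named. On that footing the step has a barrier of 15.5 kcal/mol above the separated molecules, in electronic energy at ωB97M-V/def2-TZVP//B3LYP-D3(BJ)/def2-SVP in the gas phase.

Now walk through the kinds of energy, one at a time. The next entry is a barrier of 17.0 kcal/mol above the separated molecules, in electronic energy with zero-point energy at ωB97M-V/def2-TZVP//B3LYP-D3(BJ)/def2-SVP in the gas phase. Enthalpy comes after it, with a barrier of 16.5 kcal/mol above the separated molecules, in enthalpy at ωB97M-V/def2-TZVP//B3LYP-D3(BJ)/def2-SVP in the gas phase. The harmonic treatment then brings a barrier of 30.1 kcal/mol above the separated molecules, in free energy (harmonic, 1 atm) at ωB97M-V/def2-TZVP//B3LYP-D3(BJ)/def2-SVP in the gas phase. Treating the low modes differently brings a barrier of 30.7 kcal/mol above the separated molecules, in free energy (low modes after Grimme, 1 atm) at ωB97M-V/def2-TZVP//B3LYP-D3(BJ)/def2-SVP in the gas phase.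

One choice remains. The standard state of a free energy is the reference condition that each species is held to: a stated pressure for a gas, a stated concentration for a dissolved species. With the concentration as reference, the harmonic treatment gives a barrier of 28.2 kcal/mol above the separated molecules, in free energy (harmonic, 1 M) at ωB97M-V/def2-TZVP//B3LYP-D3(BJ)/def2-SVP in the gas phase. The Grimme treatment gives a barrier of 28.8 kcal/mol above the separated molecules, in free energy (low modes after Grimme, 1 M) at ωB97M-V/def2-TZVP//B3LYP-D3(BJ)/def2-SVP in the gas phase.

Next, keep the geometries and change the level alone. Keeping the structures of the saddle point and of the minima on both sides as B3LYP-D3(BJ)/def2-SVP gave them, the barrier in electronic energy above the separated molecules in the gas phase is 3.7 kcal/mol at B3LYP-D3(BJ)/def2-SVP, 14.0 kcal/mol at B3LYP/6-31G(d), 6.6 kcal/mol at M06-2X/6-31G(d), 12.3 kcal/mol at PBE0-D3(BJ)/def2-TZVP and 15.5 kcal/mol at ωB97M-V/def2-TZVP. Step by step, in electronic energy in the gas phase, the change from B3LYP-D3(BJ)/def2-SVP to B3LYP/6-31G(d)//B3LYP-D3(BJ)/def2-SVP raises the barrier, counted from the separated molecules, by 10.3 kcal/mol. Likewise, in electronic energy in the gas phase, the change from B3LYP-D3(BJ)/def2-SVP to M06-2X/6-31G(d)//B3LYP-D3(BJ)/def2-SVP raises the barrier, counted from the separated molecules, by 2.9 kcal/mol. And in electronic energy in the gas phase, the change from B3LYP-D3(BJ)/def2-SVP to PBE0-D3(BJ)/def2-TZVP//B3LYP-D3(BJ)/def2-SVP raises the barrier, counted from the separated molecules, by 8.6 kcal/mol.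

Finally, where does the step lead? The step has a reaction energy of -41.1 kcal/mol between the minima at the two ends of the path, in electronic energy at B3LYP-D3(BJ)/def2-SVP in the gas phase. It also has a reaction energy of -36.4 kcal/mol between the minima at the two ends of the path, in electronic energy at ωB97M-V/def2-TZVP//B3LYP-D3(BJ)/def2-SVP in the gas phase.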